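Which bonds have to be made and broken in `CC[C:6]#[N+:1][N-:4]C.CC(=O)[C:7](C)=[CH2:8]>>CC[C:6]1=[N:1][N:4](C)[CH2:8][C@@:7]1(C)C(C)=O`?

The step drawn here, read from left to right, is a 1,3-dipolar cycloaddition of a nitrile imine to an alkene.

Two bonds form: C6-C7 joins the carbon bearing the ethyl group to the carbon bearing the acetyl group, and N4-C8 joins the nitrogen bearing a methyl group to the methylene end of the other molecule. No pair of atoms loses its link outright. C6-N1 is a triple bond in the nitrile imine and a double bond in the product, and C7-C8, the double bond of the alkene, drops to a single bond.

On the left stand two molecules. In the nitrile imine, C6 carries an ethyl group, N1 has a formal positive charge, and N4 has a formal negative charge and carries a methyl group. In the alkene, C7 carries a methyl group and an acetyl group, and C8 has two hydrogens. On the right stands one molecule, a ring of five atoms in the sequence C6, N1, N4, C8, C7, with no formal charges. C7 is a quaternary carbon in that ring, bearing four different groups, and the product is drawn with one configuration at this centre.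

Each reaction energy is the difference between the separate, relaxed molecules of the two sides: what the product side has, less what the reactant side has; energies, geometries and harmonic frequencies alike come from B3LYP-D3(BJ)/def2-SVP, gas phase; the class is one in which two molecules become one. This step's reaction energy is -63.2 kcal/mol in electronic energy and -58.3 kcal/mol with zero-point energy: a correction of +4.9 kcal/mol. The correction is a change in zero-point energy, the energy that every vibration keeps even at absolute zero: one molecule made from two has more vibrations than the two had together. For the 22,029 computed steps of whatever class in which two molecules become one, the largest with 28 non-hydrogen atoms, +4.5 kcal/mol is the median correction, and from +3.4 kcal/mol to +5.6 kcal/mol lie four in five; where no class is known, add 4.5 kcal/mol to the electronic reaction energy and keep a margin of 1.1 kcal/mol. That margin comes from the classes counted, most of them cycloadditions, and holds less often outside them. +5.7 kcal/mol is the median correction of 324 counted steps of this one class; four in five of them lie from +4.5 kcal/mol to +6.3 kcal/mol; this step's own correction lies inside that range. The reaction energy with zero-point energy of a further step of this class is estimated by its electronic reaction energy plus 5.7 kcal/mol, the margin being 1.2 kcal/mol, that range's farthest reach from its median; the margins told here describe the correction's spread, not the reaction energy's accuracy. For this step the count of molecules alone leads to -58.7 kcal/mol, the calculation to -58.3 kcal/mol: a gap of 0.4 kcal/mol, inside the count's margin of 1.1 kcal/mol. With the class known, -63.2 kcal/mol plus 5.7 kcal/mol comes to -57.5 kcal/mol, which leaves 0.8 kcal/mol to the computed -58.3 kcal/mol, inside the class's margin of 1.2 kcal/mol; on this step the rule by the count of molecules is the closer of the two.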